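In `CCC[C:8]1=[CH:5][C@H:11]2[CH2:10][CH2:1][C@@H:4]1[C:9](C#N)=[C:3]2C#N` a two-carbon bridge, C10 and C1, links the ring atoms C11 and C4, and each of these two ring atoms carries one hydrogen. The substituents sit one bond away from them. C4 has C8 as a neighbour, which bears the propyl group, and C9, which bears a cyano group. C11 has C5 as a neighbour, which bears only hydrogen, and C3, which bears the second cyano group. The six carbons C4, C8, C5, C11, C3 and C9 form a ring, and the two cyano groups stand on adjacent atoms of it.

As drawn, the step runs `CCC[C:8]1=[CH:5][C@H:11]2[CH2:10][CH2:1][C@@H:4]1[C:9](C#N)=[C:3]2C#N>>CCC[c:8]1[cH:5][cH:11][c:3](C#N)[c:9](C#N)[cH:4]1.[CH2:10]=[CH2:1]`.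

As drawn, from left to right, this step is a retro-Diels-Alder loss of an alkene from a bicyclooctadiene to an arene.

C11-C10 and C4-C1 break, C1-C10 rises to a double bond, and the bridge leaves as ethene while the six-membered ring remains as the arene. The saddle point and the minima on both sides were optimised at B3LYP-D3(BJ)/def2-SVP, and every other level discussed here is a single point on those geometries. How high is the barrier at the level of the optimisation? What do the other levels give on these structures, for the barrier and for the reaction energy?

Unless something else is named, an energy here is an electronic energy at B3LYP-D3(BJ)/def2-SVP in the gas phase, and a barrier is counted from the reactant at its lowest located minimum. At the level of the optimisation, the calculation gives a barrier in electronic energy above the reactant at its lowest located minimum at B3LYP-D3(BJ)/def2-SVP in the gas phase that comes to 31.4 kcal/mol. A single point with the other basis set returns a barrier in electronic energy above the reactant at its lowest located minimum at B3LYP-D3(BJ)/6-31G(d)//B3LYP-D3(BJ)/def2-SVP in the gas phase that comes to 31.1 kcal/mol. A different functional on that basis set yields a barrier in electronic energy above the reactant at its lowest located minimum at M06-2X/6-31G(d)//B3LYP-D3(BJ)/def2-SVP in the gas phase that comes to 36.4 kcal/mol. The remaining single point, back on the basis set of the optimisation, brings a barrier in electronic energy above the reactant at its lowest located minimum at PBE0-D3(BJ)/def2-SVP//B3LYP-D3(BJ)/def2-SVP in the gas phase that comes to 37.8 kcal/mol.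

Now the reaction energies, taken in the same sequence of levels. For the arene and ethene set against the bicyclic reactant, the calculation arrives at a 4.5 kcal/mol reaction energy in electronic energy between the separate, relaxed molecules of the two sides at B3LYP-D3(BJ)/def2-SVP in the gas phase. The change of basis set comes with a 4.5 kcal/mol reaction energy in electronic energy between the separate, relaxed molecules of the two sides at B3LYP-D3(BJ)/6-31G(d)//B3LYP-D3(BJ)/def2-SVP in the gas phase. The next single point carries an 8.9 kcal/mol reaction energy in electronic energy between the separate, relaxed molecules of the two sides at M06-2X/6-31G(d)//B3LYP-D3(BJ)/def2-SVP in the gas phase. The remaining one stands at a 14.8 kcal/mol reaction energy in electronic energy between the separate, relaxed molecules of the two sides at PBE0-D3(BJ)/def2-SVP//B3LYP-D3(BJ)/def2-SVP in the gas phase.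

Each barrier can now be placed beside the one at the level of the optimisation. For the change of basis set, in electronic energy in the gas phase, the change from B3LYP-D3(BJ)/def2-SVP to B3LYP-D3(BJ)/6-31G(d)//B3LYP-D3(BJ)/def2-SVP moves the barrier, counted from the reactant at its lowest located minimum, by 0.3 kcal/mol, which counts as about the same. The next single point comes out this way: in electronic energy in the gas phase, the change from B3LYP-D3(BJ)/def2-SVP to M06-2X/6-31G(d)//B3LYP-D3(BJ)/def2-SVP raises the barrier, counted from the reactant at its lowest located minimum, by 5.0 kcal/mol. Finally, in electronic energy in the gas phase, the change from B3LYP-D3(BJ)/def2-SVP to PBE0-D3(BJ)/def2-SVP//B3LYP-D3(BJ)/def2-SVP raises the barrier, counted from the reactant at its lowest located minimum, by 6.4 kcal/mol.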